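Start with what sits on and next to the reacting atoms in `CCC[C:1](=[O:4])[CH:3]=[C:7]=[O:10].C[C:6]#[C:5]C>>CCC[c:1]1[o:4][c:6](C)[c:5](C)[c:7](=[O:10])[cH:3]1`. The step drawn here, read from left to right, is a [4+2] cycloaddition of an alpha-oxoketene with an alkyne to a 4H-pyran-4-one.

In the left-hand molecule, C1 carries a propyl group and is double-bonded to the ketone oxygen O4. Next to it stands C3, which bears one hydrogen and links C1 to C7. C7 is the ketene carbon: it is double-bonded to C3 on one side and to O10 on the other, and it carries no further group. In the alkyne, C6 and C5 are joined by a triple bond, and each bears one methyl group and nothing else. Both ends of the alkyne carry the same group, so only the labels tell them apart.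

Two bonds form: O4-C6 and C7-C5. The ketone oxygen therefore ends up on C6, and the ketene carbon ends up on C5. No bond breaks outright; the other changes drawn here are changes of order. The O4-C1 double bond drops to a single bond, and C1-C3 rises to a double bond. The C3-C7 double bond drops to a single bond, and the C6-C5 triple bond becomes a double bond.

The product has a new six-membered ring that contains one oxygen. Four of its ring atoms, O4, C1, C3 and C7, come from the left-hand molecule, and two, C5 and C6, come from the alkyne. C1 now bears the propyl group, C3 its hydrogen, C7 the carbonyl oxygen O10, and C5 and C6 one methyl group each.

Both barriers count from the separated molecules, at B3LYP-D3(BJ)/def2-SVP in the gas phase, with geometries and harmonic frequencies of that level; in this class two molecules meet at the saddle point. The energy that vibrations keep at absolute zero, the zero-point energy, differs between starting point and saddle point: that difference is added. 14.1 kcal/mol in electronic energy, 15.4 kcal/mol with zero-point energy: a correction of +1.3 kcal/mol. Four in five of 239 counted reactions of the class show a correction from +0.7 kcal/mol to +1.3 kcal/mol, median +1.0 kcal/mol. What to try on a further reaction of the class: add 1.0 kcal/mol, allow a margin of 0.3 kcal/mol; at least four cases in five stayed inside that. This reaction's own sum, 15.1 kcal/mol, misses the computed 15.4 kcal/mol by 0.3 kcal/mol: inside the margin.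

How often such an estimate holds was counted on some computed cases of the class; for further cases it may hold less often.

With the geometries unchanged, a better level, ωB97M-V/def2-TZVP, gives this step an electronic barrier of 22.1 kcal/mol.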